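Exam question: for the step `CC[C:5](=[CH2:1])[CH2:4][Se@:9](C)=[O:6]>>CC[C:5]([CH2:1][O:6][Se:9]C)=[CH2:4]`, how high is the barrier, and which of the possible numbers is meant by that word?

The bond C1-O6 has to form and the bond C4-Se9 has to break. In the reactant, Se9 carries a methyl group and the oxygen O6 and is bonded to C4, while C5 bears an ethyl group and C1 is the methylene end of the double bond C1-C5. Between the drawn ends, C5-C4 rises to a double bond, C1-C5 drops to a single bond and Se9-O6 drops to a single bond. At the transition state the reacting atoms C1, C5, C4, Se9 and O6 form a ring of five atoms. As drawn, from left to right, this step is a [2,3]-sigmatropic rearrangement of an allylic sulfoxide or selenoxide (the Mislow-Evans type).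

How high does the saddle point lie? How far does the figure move with the kind of energy? From which minimum is it counted?

Unless the sentence names something else, read every energy as electronic energy at ωB97M-V/def2-TZVP on geometries from B3LYP-D3(BJ)/def2-SVP in the gas phase and every barrier as measured from the reactant at its lowest located minimum. The answer starts from the bare electronic energy, where the calculation gives a barrier that comes to 20.0 kcal/mol above the reactant at its lowest located minimum, in electronic energy at ωB97M-V/def2-TZVP//B3LYP-D3(BJ)/def2-SVP in the gas phase. With zero-point energy included, the same saddle point stands at a barrier that comes to 19.4 kcal/mol above the reactant at its lowest located minimum, in electronic energy with zero-point energy at ωB97M-V/def2-TZVP//B3LYP-D3(BJ)/def2-SVP in the gas phase. For the enthalpy, the computed value is a barrier that comes to 19.1 kcal/mol above the reactant at its lowest located minimum, in enthalpy at ωB97M-V/def2-TZVP//B3LYP-D3(BJ)/def2-SVP in the gas phase.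

The quantity that enters the rate constant of a step is the difference between the saddle point and the starting minimum once the thermal and entropy terms are counted. The harmonic treatment yields a barrier that comes to 19.9 kcal/mol above the reactant at its lowest located minimum, in free energy (harmonic, 1 atm) at ωB97M-V/def2-TZVP//B3LYP-D3(BJ)/def2-SVP in the gas phase. Treating the low modes after Grimme brings a barrier that comes to 19.7 kcal/mol above the reactant at its lowest located minimum, in free energy (low modes after Grimme, 1 atm) at ωB97M-V/def2-TZVP//B3LYP-D3(BJ)/def2-SVP in the gas phase. The standard state comes next, and the harmonic treatment now has a barrier that comes to 19.9 kcal/mol above the reactant at its lowest located minimum, in free energy (harmonic, 1 M) at ωB97M-V/def2-TZVP//B3LYP-D3(BJ)/def2-SVP in the gas phase. With the low modes after Grimme, that change of standard state leaves a barrier that comes to 19.7 kcal/mol above the reactant at its lowest located minimum, in free energy (low modes after Grimme, 1 M) at ωB97M-V/def2-TZVP//B3LYP-D3(BJ)/def2-SVP in the gas phase.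

Now the starting point of the count. One molecule goes in, and no second partner stands beside it. The reactant end of the path has a minimum, and that minimum is a starting point of its own. Counted from there, the electronic energy shows a barrier that comes to 16.7 kcal/mol above the minimum at the reactant end of the path, in electronic energy at ωB97M-V/def2-TZVP//B3LYP-D3(BJ)/def2-SVP in the gas phase.

Where does the step lead? In the product, O6 is bonded to C1 and to Se9, and C4 is a methylene end. The step has a reaction energy that comes to -15.8 kcal/mol between the minima at the two ends of the path, in electronic energy at ωB97M-V/def2-TZVP//B3LYP-D3(BJ)/def2-SVP in the gas phase. It also has a reaction energy that comes to -19.2 kcal/mol between the minima at the two ends of the path, in electronic energy at B3LYP-D3(BJ)/def2-SVP in the gas phase.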